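In `CC(C)[C:9]#[N+:6][N-:3][CH:8]=[CH2:5]>>CC(C)[C:9]1=[N:6][N:3]=[CH:8][CH2:5]1` an isopropyl group sits on C9, and that is the one substituent on the reacting atoms; the rest of the chain carries hydrogens alone, one on C8 and two on C5. The step drawn here, read from left to right, is a 1,5-electrocyclisation of an N-vinyl nitrile imine.

Reactant first, for my own later reading. It is an open chain of five heavy atoms in the order C9, N6, N3, C8, C5, with the isopropyl group bonded to the C9 end. C9 is triply bonded to N6. N6 carries a formal plus charge and has a single bond to N3. N3 carries a formal minus charge and has a single bond to C8. C8 and C5 share a double bond, and C5 is the methylene end of the vinyl group. The two formal charges cancel, so the molecule is neutral overall.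

One molecule on the left, one on the right, same atoms on both sides, and each hydrogen stays on its carbon. The two ends of the chain are C9 and C5, and those are the atoms that get joined: C9-C5 forms, the one new bond between the two drawings. Along the chain the bonds then get redrawn. C9-N6 drops to a double bond. N3-C8 rises to a double bond. C8-C5 drops to a single bond. N3 and N6 are joined by a single line in both drawings.

What is new in the product is a five-membered ring of C9, N6, N3, C8 and C5, with both formal charges gone and C5 as a ring methylene between C8 and C9.

B3LYP-D3(BJ)/def2-SVP, gas phase, for energies, geometries and harmonic frequencies alike; in this class one molecule passes through the saddle point, and both barriers count from the reactant at its lowest located minimum. Zero-point energy is what a molecule's vibrations keep at absolute zero; a barrier takes in its change from starting point to saddle point. In electronic energy 17.5 kcal/mol, with zero-point energy 16.6 kcal/mol: this reaction's correction comes to -0.9 kcal/mol. Four in five of 99 counted reactions of the class show a correction from -0.8 kcal/mol to -0.5 kcal/mol, median -0.7 kcal/mol. What to try on a further reaction of the class: take off 0.7 kcal/mol, allow a margin of 0.2 kcal/mol; at least four cases in five stayed inside that. What the median correction gives here, 16.8 kcal/mol, misses the computed 16.6 kcal/mol by 0.2 kcal/mol: inside the margin.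

How often such an estimate holds was counted on some computed cases of the class; for further cases it may hold less often.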